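I start with what is drawn. Here is one reaction of the pair, the 3-cyanophenyl member: `N#Cc1cccc([N:8]=[N+:4]=[N-:5])c1.N#C/[CH:7]=[CH:1]\C#N>>N#Cc1cccc([N:8]2[N:4]=[N:5][C@@H:1](C#N)[C@H:7]2C#N)c1`. The azide there is `N#Cc1cccc([N:8]=[N+:4]=[N-:5])c1`. In the other member the azide is `COc1ccc([N:8]=[N+:4]=[N-:5])cc1`, and the alkene `N#C/[CH:7]=[CH:1]\C#N` stays the same. Each alkene carbon, C1 and C7, bears a cyano group. N8 bears the aryl ring. N5 is the free end of the azide and bears nothing. Two bonds form: N8-C7 and N5-C1. The ring that closes has five atoms: N8, N4, N5, C1 and C7.

Now the one change. It sits on the aryl ring at N8, on no reacting atom and next to none. One ring has a cyano group meta to the azide nitrogen. The other has a methoxy group para to it. Everything else in the two drawings is alike.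

What should that do? The forecaster reasoned that the two cyano groups would leave the alkene strongly electron poor. It reasoned that the filled orbital of the azide would pair with the empty orbital of the alkene. The forecaster expected the barrier to hang mainly on the height of that filled orbital. A para methoxy group should push density through the ring into N8 and raise that orbital. A meta cyano group should pull density out through the ring and lower it. The forecaster concluded that the 4-methoxyphenyl member would have the lower barrier. The forecaster reasoned that a group one ring away from the reacting atoms would keep the gap limited.

I need energies now. The setting, unless another is named: electronic energy, ωB97M-V/def2-TZVP//B3LYP-D3(BJ)/def2-SVP, the gas phase, with a barrier measured from the separated molecules. The blind forecast that the 4-methoxyphenyl member would have the lower barrier holds: the barrier in electronic energy above the separated molecules at ωB97M-V/def2-TZVP//B3LYP-D3(BJ)/def2-SVP in the gas phase for the 3-cyanophenyl member, 19.6 kcal/mol, is higher than that for the 4-methoxyphenyl member, 16.4 kcal/mol. On the size of the gap, the blind forecast of 2.0 kcal/mol for the gap by which the 4-methoxyphenyl member would lie below the other, both barriers taken in electronic energy above the separated molecules at ωB97M-V/def2-TZVP//B3LYP-D3(BJ)/def2-SVP in the gas phase, came out 1.2 kcal/mol too small, which counts as a hit. Between the two members, the barrier in electronic energy above the separated molecules at ωB97M-V/def2-TZVP//B3LYP-D3(BJ)/def2-SVP in the gas phase of the 3-cyanophenyl member lies 3.2 kcal/mol above that of the 4-methoxyphenyl member.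

I commit to that and go to the saddle points. The group hangs on the ring at N8. The bond to ask about is N8-C7, with N5-C1 beside it. I take the 3-cyanophenyl case. N8-C7 at the transition state of the 3-cyanophenyl member, 2.06 Å, and N5-C1, 2.03 Å, are about the same. I turn to the 4-methoxyphenyl case. N8-C7 at the transition state of the 4-methoxyphenyl member, 2.07 Å, is longer than N5-C1, 2.02 Å.

Now I set the two side by side. Bond orders are Wiberg bond orders in the IAO basis, at B3LYP-D3(BJ)/def2-SVP. The two members are about the same in the N8-C7 distance, the N5-C1 distance, the mean share of their change in bond order that the two forming bonds have made and the synchronicity, all at the transition state. For the place of the saddle point on the path, the transition state is central in both members.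

Then the end of the step. The ring is closed, and for the 3-cyanophenyl member the product is `N#Cc1cccc(N2N=N[C@@H](C#N)[C@H]2C#N)c1`. The reaction energy in electronic energy between the separate, relaxed molecules of the two sides at ωB97M-V/def2-TZVP//B3LYP-D3(BJ)/def2-SVP in the gas phase for the 3-cyanophenyl member, -19.4 kcal/mol, is higher than that for the 4-methoxyphenyl member, -20.6 kcal/mol.

One look remains, at the level used for the geometries. The barrier in electronic energy above the separated molecules at B3LYP-D3(BJ)/def2-SVP in the gas phase for the 3-cyanophenyl member, 14.9 kcal/mol, is higher than that for the 4-methoxyphenyl member, 12.1 kcal/mol.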